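A: Start with the groups around the reacting atoms in `Fc1cccc([SiH2:6][CH2:4][C:9]#[N:3])c1>>Fc1cccc([SiH2:6][N:3]=[C:9]=[CH2:4])c1`. Si6 carries two hydrogens and an aryl ring with a fluorine on it. C4 is a methylene between Si6 and C9, and C9 is the cyano carbon, with N3 at its end.

B: Which bonds have to change?

A: Si6-N3 forms and Si6-C4 breaks. C4-C9 rises to a double bond, and C9-N3 goes from a triple to a double bond. The step drawn here, read from left to right, is a 1,3 shift of silicon from carbon to nitrogen in alpha-silyl nitriles.

B: What would someone expect who saw only these structures?

A: The forecaster pictured silicon bridging C4 and N3. It reasoned that silicon should tolerate such bridging because silicon is large and polarizable. The forecaster expected the nitrogen lone pair to attack silicon, and it expected the cyano pi system to stabilise the carbanion-like character developing at C4. Such a step should have a moderately high barrier.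

B: And the energy of the product?

A: The forecaster judged that the silicon-nitrogen bond should be somewhat stronger than the silicon-carbon bond. It reasoned that the lost triple bond should weigh against that gain. It expected the two isomers to be close in energy, with the reaction slightly uphill.

B: How high is the climb, then?

A: Here the level is ωB97M-V/def2-TZVP//B3LYP-D3(BJ)/def2-SVP in the gas phase, energies are told in electronic energy and a barrier is measured from the reactant at its lowest located minimum, save where something else is named. The calculation arrives at a barrier of 51.4 kcal/mol at ωB97M-V/def2-TZVP//B3LYP-D3(BJ)/def2-SVP in the gas phase, in electronic energy, above the reactant at its lowest located minimum. The blind forecast of 37.0 kcal/mol for the barrier in electronic energy above the reactant at its lowest located minimum at ωB97M-V/def2-TZVP//B3LYP-D3(BJ)/def2-SVP in the gas phase was 14.4 kcal/mol too low.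

B: What if the count starts elsewhere?

A: Another starting point gives a barrier of 50.6 kcal/mol at ωB97M-V/def2-TZVP//B3LYP-D3(BJ)/def2-SVP in the gas phase, in electronic energy, above the minimum at the reactant end of the path.

B: And with the geometries kept and the level changed?

A: With B3LYP-D3(BJ)/def2-SVP as the reference, M06-2X/6-31G(d)//B3LYP-D3(BJ)/def2-SVP gives a barrier, counted from the reactant at its lowest located minimum, that is 2.1 kcal/mol lower, in electronic energy in the gas phase. Likewise, with B3LYP-D3(BJ)/def2-SVP as the reference, ωB97X-D/def2-TZVP//B3LYP-D3(BJ)/def2-SVP gives a barrier, counted from the reactant at its lowest located minimum, that is 1.4 kcal/mol lower, in electronic energy in the gas phase. Side by side, with the saddle point and the minima on both sides kept as optimised at B3LYP-D3(BJ)/def2-SVP, the barrier in electronic energy above the reactant at its lowest located minimum in the gas phase comes to 54.7 kcal/mol at B3LYP-D3(BJ)/def2-SVP, 52.6 kcal/mol at M06-2X/6-31G(d), 53.3 kcal/mol at ωB97X-D/def2-TZVP and 51.4 kcal/mol at ωB97M-V/def2-TZVP.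

B: What happens with a continuum around the molecule?

A: The barrier, counted from the reactant at its lowest located minimum, rises by 2.0 kcal/mol on the way from the gas phase into a conductor-like polarizable continuum model of acetonitrile, at B3LYP-D3(BJ)/def2-SVP, in electronic energy. Next, the barrier, counted from the reactant at its lowest located minimum, rises by 2.2 kcal/mol on the way from the gas phase into the SMD (solvation model based on density) continuum model of acetonitrile, at B3LYP-D3(BJ)/def2-SVP, in electronic energy. Last, the barrier, counted from the reactant at its lowest located minimum, rises by 1.1 kcal/mol on the way from the gas phase into a conductor-like polarizable continuum model of toluene, at B3LYP-D3(BJ)/def2-SVP, in electronic energy.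

B: Where does the step lead?

A: It ends with a reaction energy of 10.2 kcal/mol at ωB97M-V/def2-TZVP//B3LYP-D3(BJ)/def2-SVP in the gas phase, in electronic energy, between the reactant and the product, each at its lowest located minimum. The blind forecast of 5.0 kcal/mol for the reaction energy in electronic energy between the reactant and the product, each at its lowest located minimum at ωB97M-V/def2-TZVP//B3LYP-D3(BJ)/def2-SVP in the gas phase was 5.2 kcal/mol too low.

B: And along the path itself?

A: The path has a reaction energy of 9.3 kcal/mol at ωB97M-V/def2-TZVP//B3LYP-D3(BJ)/def2-SVP in the gas phase, in electronic energy, between the minima at the two ends of the path. Beside it stands a reaction energy of 7.8 kcal/mol at B3LYP-D3(BJ)/def2-SVP in the gas phase, in electronic energy, between the minima at the two ends of the path.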